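Which bonds have to be made and broken in `O=[CH:4][C:9](O)(O)[CH:5]=[O:1]>>O=[CH:4][O:1][CH:5]=[C:9](O)O`? C4-O1 forms and C9-C4 breaks. A carbon-oxygen bond forms, a carbon-carbon bond breaks, a carbon-carbon single bond becomes a double bond and a carbon-oxygen double bond becomes a single bond: this step and the other members of its class, steps that start from one molecule, taken from two public data sets and computed anew, share this pattern of bonds. The class takes in which changing bonds share an atom and leaves out all else in a structure; in size the members go up to 10 non-hydrogen atoms.

What is the reactant? It is one open chain of three carbons, C4, C9 and C5. The middle atom, C9, bears two hydroxyl groups and no hydrogen, and it is bonded to both end carbons. Each end carbon is an aldehyde carbon with one hydrogen: C4 carries an unlabelled oxygen by a double bond, and C5 carries O1 by a double bond. Which atoms react? There are four of them: C4, C9, C5 and O1. The carbonyl oxygen O1 at one end of the chain binds the aldehyde carbon C4 at the other end, and C4 parts from C9. At the saddle point these reacting atoms form a ring of four atoms. What is new in the product? The new C4-O1 bond makes O1 a bridge between C4 and C5, and C4 now bears its hydrogen, its doubly bonded oxygen and O1. C9-C5 rises to a double bond and C5-O1 drops to a single bond. C5 bears one hydrogen, and C9 bears two hydroxyl groups and C5 as its only carbon neighbour.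

The two barriers are taken from the minimum at the reactant end of the path; one level serves throughout, B3LYP-D3(BJ)/def2-SVP, for geometries and harmonic frequencies too; free energies are for an ideal gas at 1 atm, 298.15 K; in this class one molecule passes through the saddle point. To reach a free energy of activation the electronic barrier is corrected for zero-point energy, for thermal enthalpy and, through minus the temperature times its change, for entropy. This step's barrier: 45.9 kcal/mol in electronic energy, 46.3 kcal/mol in free energy; the correction is +0.4 kcal/mol. One molecule keeps its translation and nearly all its rotation: the entropy term alone comes to +1.4 kcal/mol. Among 244 steps of this class the correction runs from -3.2 kcal/mol to -0.4 kcal/mol in four cases of five, with -1.8 kcal/mol as its median; the step told here lies over that range. On a further step of the class take 1.8 kcal/mol off the electronic barrier and keep a margin of 1.4 kcal/mol: that held in at least four of five counted steps. For this step the median correction gives 44.1 kcal/mol, the computed barrier 46.3 kcal/mol: a gap of 2.2 kcal/mol, outside the margin.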